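`C[SiH:5](C)[O:8]/[C:4](C(F)(F)F)=[CH:6]\[C:3](c1ccoc1)=[O:7]`

Which bonds change in the reaction below, between which atoms, and how high is its barrier?

Si5 bears two methyl groups and one hydrogen, and it sits on O8; next to O8 stands C4, which bears a trifluoromethyl group, and two atoms along from C4 stands C3, which bears a furan ring and is joined to O7. The whole reaction as drawn is `C[SiH:5](C)[O:8]/[C:4](C(F)(F)F)=[CH:6]\[C:3](c1ccoc1)=[O:7]>>C[SiH:5](C)[O:7]/[C:3](c1ccoc1)=[CH:6]\[C:4](C(F)(F)F)=[O:8]`. The step drawn here, read from left to right, is a 1,5-shift of a silyl group between the two oxygens of a silyl enol ether of a 1,3-dicarbonyl compound.

The reactant is a single molecule with two oxygens on a chain of three carbons, C4, C6 and C3. O8 is the oxygen that carries silicon: it is singly bonded to C4 and to Si5. O7 carries no silicon: it is the oxygen of a ketone, doubly bonded to C3. C6 stands between C3 and C4, bears one hydrogen, and is doubly bonded to C4 and singly bonded to C3. As drawn, O8 and C3 lie on the same side of that double bond. The furan ring has five members, one of them an oxygen, and it is joined to C3 through a ring carbon that has no bond to the ring oxygen. The bonds of the furan ring, the methyl groups and the trifluoromethyl group stay as drawn, and so do the hydrogens on Si5 and C6.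

At silicon, the new bond O7-Si5 forms and O8-Si5 breaks. Along the chain, C3-C6 rises to a double bond, C4-O8 rises to a double bond, O7-C3 drops to a single bond and C6-C4 drops to a single bond. New in the product are an enol ether carbon, C3, that bears the furan ring and the silylated O7, and a ketone carbon, C4, that bears the trifluoromethyl group and O8.

Both barriers count from the reactant at its lowest located minimum, at B3LYP-D3(BJ)/def2-SVP, with geometries and harmonic frequencies of that level, as an ideal gas at 298.15 K and 1 atm; in this class one molecule passes through the saddle point. Added here are the changes in zero-point energy and thermal enthalpy and the entropy term, which is minus the temperature times the change in entropy. In electronic energy 8.4 kcal/mol, in free energy 9.9 kcal/mol: this reaction's correction comes to +1.5 kcal/mol. By itself the entropy term is +2.3 kcal/mol: on one molecule's way to the saddle point, translation and nearly all rotation stay as they were. 106 reactions counted for the class: a median correction of +1.2 kcal/mol, four in five between +0.4 kcal/mol and +2.2 kcal/mol; here it lies inside that range. What to try on a further reaction of the class: add 1.2 kcal/mol, allow a margin of 1.0 kcal/mol; at least four cases in five stayed inside that. Here: 9.6 kcal/mol by the sum, 9.9 kcal/mol by the calculation: 0.3 kcal/mol apart, inside the margin.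

How often such an estimate holds was counted on some computed cases of the class; for further cases it may hold less often.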